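Which groups sit on the atoms that react in `O=[C:5]=[CH:7]Cl.C1COC(C[CH:6]=[O:3])O1>>O=[C:5]1[C@@H:7](Cl)[C@H:6](CC2OCCO2)[O:3]1`? In the ketene `O=[C:5]=[CH:7]Cl`, C7 carries a chlorine atom and a hydrogen and is doubly bonded to C5. C5 carries a terminal oxygen by a second double bond, so it stands between two double bonds and bears no hydrogen.

What does the aldehyde bring? In `C1COC(C[CH:6]=[O:3])O1`, C6 is doubly bonded to O3 and carries a hydrogen and a methylene group. That methylene group leads to the carbon between the two oxygens of a five-membered dioxolane ring. This ring is one atom removed from C6, and none of its bonds changes in the reaction as drawn.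

What kind of step is this?

The step drawn here, read from left to right, is a [2+2] cycloaddition of a ketene with a carbonyl compound to a beta-lactone.

Which bonds change, and between which atoms? The bond C7-C6 forms between the chlorine-bearing carbon of the ketene and the aldehyde carbon. The bond C5-O3 forms between the central carbon of the ketene and the aldehyde oxygen. C7-C5 drops to a single bond, and C6-O3 drops to a single bond.

What is new in the product `O=[C:5]1[C@@H:7](Cl)[C@H:6](CC2OCCO2)[O:3]1`? A four-membered ring of C5, C7, C6 and O3 closes. C5 now bears its terminal oxygen as a carbonyl group, along with O3 and C7. C7 now bears chlorine, a hydrogen and C6. C6 now bears O3, a hydrogen, C7 and the methylene group with its dioxolane ring. C6 and C7 are stereocentres, each with the configuration as drawn.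

The geometries come from B3LYP-D3(BJ)/def2-SVP; the barriers, electronic energies in the gas phase, count from the separated molecules. 9.9 kcal/mol at B3LYP-D3(BJ)/def2-SVP, 13.1 kcal/mol at B3LYP-D3(BJ)/def2-TZVP: this step's barrier moves by +3.2 kcal/mol between the two. Over 357 steps of the class, computed alike, that change has a median of +3.0 kcal/mol; its middle eight tenths run from +2.2 kcal/mol to +4.1 kcal/mol: this step lies inside that span. A next step of this class computed alike: its barrier at B3LYP-D3(BJ)/def2-SVP plus the class's median, give or take 1.1 kcal/mol, is what to expect at B3LYP-D3(BJ)/def2-TZVP: it held in eight of ten or more of these steps. This step's own sum, 12.9 kcal/mol, misses its barrier at B3LYP-D3(BJ)/def2-TZVP by 0.2 kcal/mol: within the allowance.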